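The methyl member is `CS[C:3]([O:4][C@H:6](C#N)[CH2:2]C)=[S:5]>>C/[CH:2]=[CH:6]\C#N.CS[C:3](=[O:4])[SH:5]` and the trifluoromethyl member is `CS[C:3](=[S:5])[O:4][C@H:6](C#N)[CH2:2]C(F)(F)F>>CS[C:3]([SH:5])=[O:4].N#C/[CH:6]=[CH:2]\C(F)(F)F`.

The pair shown is made of two reactions of a single class: each time, from left to right as drawn, a Chugaev elimination.

The single change between the two structures is the group on C2: the methyl member carries a methyl group there, and the trifluoromethyl member a trifluoromethyl group. The left-hand side of each reaction is one molecule. In it, C6 carries the cyano group and is joined through O4 to C3; C3 carries a methylthio group and a double bond to S5; and C2, next to C6, carries H2 and the varied group. The right-hand side is two molecules. One is an alkene with the cyano group on C6 and the varied group on C2. The other, identical for both members, has C3 double-bonded to O4 and joined to S5, which bears the former H2. The H2-S5 bond forms, while the H2-C2 and C6-O4 bonds break. C2-C6 rises to a double bond, O4-C3 rises to a double bond, and C3-S5 drops to a single bond. The varied group thus sits directly on an atom whose bonds change: on the left-hand side it shares C2 with H2, and on the right-hand side it stands on one end of the alkene double bond.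

Lower means further towards the negative; at 1.0 kcal/mol or less apart, two reaction energies are too close to call; reactants and products keep their gas-phase structures, and the solvent model is applied to these in a single-point calculation; only the medium changes; the reaction energies stay electronic and at B3LYP-D3(BJ)/def2-SVP; right-hand side less left-hand side, taken between the separate, relaxed molecules of the two sides: that is either member's reaction energy. For the reaction energy in the gas phase the calculation returns 6.2 kcal/mol for the methyl member and 13.7 kcal/mol for the trifluoromethyl member, so that the methyl member lies 7.5 kcal/mol lower. Taken in a conductor-like polarizable continuum model of acetonitrile, the reaction energy is 3.3 kcal/mol in the methyl member's case and 11.3 kcal/mol in the trifluoromethyl member's: the methyl member is lower in reaction energy by 8.0 kcal/mol. Run the trifluoromethyl member's reaction forwards and the methyl member's backwards, on paper: the energy of that exchange is the trifluoromethyl member's reaction energy less the methyl member's. From the gas phase to the conductor-like model of acetonitrile, -2.9 kcal/mol is the shift of the methyl member's reaction energy and -2.4 kcal/mol that of the trifluoromethyl member's; that takes the difference from +7.5 kcal/mol to +8.0 kcal/mol: a change of 0.5 kcal/mol. In this class, where 124 pairs of 141 reactions are counted, the median shift of a reaction energy is 1.2 kcal/mol in size, the median change of a difference 0.6 kcal/mol; eight in ten differences change by 1.2 kcal/mol or less; a lower member can be named in the gas phase in 96 pairs: in the conductor-like model of acetonitrile the same member is lower in 84, the other in none, and the call is too close in 12; the pairs counted for the class include this pair. In the case of one more pair from this class, estimate the difference in the conductor-like model of acetonitrile by the one in the gas phase; eight times out of ten the two lie within 1.2 kcal/mol; of the 96 ranked pairs the ranking survives in 84; a difference changes by 0.6 kcal/mol in the median, a reaction energy on its own shifts by 1.2 kcal/mol: at least twice as much; the 1.2 kcal/mol reflects how the differences scatter, not how accurate the continuum model is. Carried over unchanged, this pair's difference would be off by 0.5 kcal/mol, within the 1.2 kcal/mol allowed; in the gas phase as in the conductor-like model of acetonitrile, the lower reaction energy belongs to the methyl member.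

How often such an estimate holds was counted on some computed cases of the class; for further cases it may hold less often.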